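You ask: when someone quotes "the barrier" for this step, which number do they mean, and where does it come from?

Let us begin with the drawing: `CS[C:4](=[S:8])[O:7][CH2:9]/[CH:5]=[CH:3]/C(C)C>>CS[C:4]([S:8][C@H:3](C(C)C)[CH:5]=[CH2:9])=[O:7]`. On the left, C4 carries a methylthio group, a double bond to S8 and a single bond to O7. O7 is bonded to the methylene carbon C9, C9 is joined to C5, and C5 has a double bond to C3, which bears the isopropyl group. On the right, S8 is bonded to C3, which keeps its isopropyl group. C5 now has a double bond to the methylene end C9, and C4 carries the methylthio group, S8 and a double bond to O7.

As drawn, from left to right, this step is a [3,3] rearrangement of an O-allylic thiono compound to the S-allylic thiolo compound, drawn as one step.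

Reading the two sides against each other, S8-C3 forms and O7-C9 breaks. C4-O7 rises to a double bond and S8-C4 drops to a single bond. C9-C5 rises to a double bond and C5-C3 drops to a single bond. At the transition state, the reacting atoms form a ring of six atoms, in the shape of a boat.

So what must be settled? How high is that saddle point? From which zero is it counted? How far does the number move with the level of theory, and how far with the medium?

A number needs a convention. Here is ours: unless something else is named, barriers are counted from the reactant at its lowest located minimum and given in electronic energy, in the gas phase, at ωB97M-V/def2-TZVP//B3LYP-D3(BJ)/def2-SVP. The step then has a barrier of 30.0 kcal/mol at ωB97M-V/def2-TZVP//B3LYP-D3(BJ)/def2-SVP in the gas phase, in electronic energy, above the reactant at its lowest located minimum.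

Now the starting point. This reaction has a single reactant molecule, and the path offers a second zero. Counted that way, the step has a barrier of 30.0 kcal/mol at ωB97M-V/def2-TZVP//B3LYP-D3(BJ)/def2-SVP in the gas phase, in electronic energy, above the minimum at the reactant end of the path.

Next, keep the geometries and change the level. Side by side, the barrier in electronic energy above the reactant at its lowest located minimum in the gas phase, always with the saddle point and the minima on both sides as optimised at B3LYP-D3(BJ)/def2-SVP, comes to 24.4 kcal/mol at B3LYP-D3(BJ)/def2-SVP, 26.7 kcal/mol at B3LYP/6-31G(d), 31.7 kcal/mol at M06-2X/def2-TZVP, 27.9 kcal/mol at PBE0-D3(BJ)/def2-SVP and 30.0 kcal/mol at ωB97M-V/def2-TZVP.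

Each of these can also be read as a shift against the level of the geometries. With B3LYP-D3(BJ)/def2-SVP as the reference, B3LYP/6-31G(d)//B3LYP-D3(BJ)/def2-SVP gives a barrier, counted from the reactant at its lowest located minimum, that is 2.3 kcal/mol higher, in electronic energy in the gas phase. Moving to the next one, with B3LYP-D3(BJ)/def2-SVP as the reference, PBE0-D3(BJ)/def2-SVP//B3LYP-D3(BJ)/def2-SVP gives a barrier, counted from the reactant at its lowest located minimum, that is 3.5 kcal/mol higher, in electronic energy in the gas phase. The third comparison is this: with B3LYP-D3(BJ)/def2-SVP as the reference, M06-2X/def2-TZVP//B3LYP-D3(BJ)/def2-SVP gives a barrier, counted from the reactant at its lowest located minimum, that is 7.3 kcal/mol higher, in electronic energy in the gas phase.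

Last comes the medium. The barrier, counted from the reactant at its lowest located minimum, falls by 1.3 kcal/mol on the way from the gas phase into a conductor-like polarizable continuum model of toluene, at B3LYP-D3(BJ)/def2-SVP, in electronic energy. Staying with that solvent, the barrier, counted from the reactant at its lowest located minimum, moves by 0.8 kcal/mol on the way from the gas phase into the SMD (solvation model based on density) continuum model of toluene, at B3LYP-D3(BJ)/def2-SVP, in electronic energy: the two values count as about the same. Turning to a second solvent, the barrier, counted from the reactant at its lowest located minimum, falls by 2.5 kcal/mol on the way from the gas phase into a conductor-like polarizable continuum model of acetonitrile, at B3LYP-D3(BJ)/def2-SVP, in electronic energy. With its second model, the barrier, counted from the reactant at its lowest located minimum, falls by 2.1 kcal/mol on the way from the gas phase into the SMD (solvation model based on density) continuum model of acetonitrile, at B3LYP-D3(BJ)/def2-SVP, in electronic energy.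

And where does the step lead? It has a -8.8 kcal/mol reaction energy at B3LYP-D3(BJ)/def2-SVP in the gas phase, in electronic energy, between the minima at the two ends of the path. It also has a -10.1 kcal/mol reaction energy at ωB97M-V/def2-TZVP//B3LYP-D3(BJ)/def2-SVP in the gas phase, in electronic energy, between the minima at the two ends of the path.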